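Which bonds change in `C[CH2:5][C:1]Cl>>C/[CH:5]=[CH:1]\Cl`, and how large is the barrier of this step?

The reactant `C[CH2:5][C:1]Cl` has a chlorine atom directly on the reacting carbon C1 and an ethyl group beside it, attached through C5. C1 carries these two groups and nothing else: it is a two-bonded carbon with no hydrogen, the carbene centre of the molecule. Its neighbour C5 is a methylene carbon, bonded to C1, to the methyl group and to two hydrogens, one of which is named H5. The step drawn here, read from left to right, is a 1,2-shift of hydrogen in a singlet carbene.

Three atoms take part in the bond changes: C1, C5 and H5. H5-C5 breaks and H5-C1 forms. C5-C1 rises to a double bond. The carbon skeleton stays as it is: the chain of three carbons runs from the methyl carbon through C5 to C1 on both sides of the arrow, and the carbon-chlorine bond stays in place. The second hydrogen on C5 also keeps its bond. Reactant and product are isomers, and neither is drawn with a formal charge. In the product `C/[CH:5]=[CH:1]\Cl`, C1 now bears chlorine and the former H5, C5 bears the methyl group and its remaining hydrogen, and the methyl group and chlorine stand on the same side of the new double bond as drawn.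

B3LYP-D3(BJ)/def2-SVP, gas phase, for energies, geometries and harmonic frequencies alike; in this class one molecule passes through the saddle point, and both barriers count from the reactant at its lowest located minimum. Zero-point energy is what a molecule's vibrations keep at absolute zero; a barrier takes in its change from starting point to saddle point. A correction of -1.9 kcal/mol leads from 8.5 kcal/mol in electronic energy to 6.6 kcal/mol with zero-point energy. Over 117 counted reactions of the class: a median of -2.0 kcal/mol, -2.6 kcal/mol to -1.6 kcal/mol for four in five. For a further reaction of the class: its electronic barrier less 2.0 kcal/mol, margin 0.6 kcal/mol: enough in at least four of five counted reactions. Here: 8.5 kcal/mol less 2.0 kcal/mol leaves 6.5 kcal/mol, against 6.6 kcal/mol computed: 0.1 kcal/mol apart, inside the margin.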